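The bond to make and the bonds to rework stand on the labelled atoms of `C[C:7]#[N+:9][N-:6]/[CH:5]=[N:3]/c1ccc(F)cc1>>C[c:7]1[n:9][n:6][cH:5][n:3]1-c1ccc(F)cc1`. The step drawn here, read from left to right, is a ring closure of an N-imidoyl nitrile imine to a 4H-1,2,4-triazole. C7-N3 is the one new bond to make, and no bond has to be broken outright. The reactant is an open chain. C7 carries a methyl group and is triple-bonded to N9, which bears a formal positive charge. N9 is joined to N6, which bears a formal negative charge. N6 is joined to C5, a carbon with one hydrogen, and C5 is double-bonded to N3. N3 carries the para-fluorophenyl group. C7 and N3 are the two ends of this chain. In the product, C7-N3 closes a five-membered ring of C7, N9, N6, C5 and N3, and the formal charges are gone. With the ring drawn in alternating bonds, C7-N9 drops to a double bond, N6-C5 rises to a double bond and C5-N3 drops to a single bond. N3 now bears C7, C5 and the para-fluorophenyl group. Harmonic frequencies, geometries and energies all come from B3LYP-D3(BJ)/def2-SVP, gas phase; both barriers are heights above the reactant at its lowest located minimum; throughout this class one molecule passes through the saddle point. Vibrations keep half a quantum each even at absolute zero: the zero-point energy; its change on the way to the saddle point goes into the barrier. The correction of -0.6 kcal/mol carries this step's electronic barrier, 6.2 kcal/mol, to the barrier with zero-point energy, 5.6 kcal/mol. 65 of this class's steps give a median correction of -0.5 kcal/mol; their middle four fifths span -0.6 kcal/mol to -0.4 kcal/mol; the step told here lies at the lower end of that range. On a further step of the class take 0.5 kcal/mol off the electronic barrier and keep a margin of 0.1 kcal/mol: that held in at least four of five counted steps. What the median correction gives here, 5.7 kcal/mol, misses the computed 5.6 kcal/mol by 0.1 kcal/mol: inside the margin.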